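`CN1CC[N:5](CCCOc2ccc(/C=C/c3cc(=O)c(O)cn3C)cc2)CC1`
`C[CH2:6][Br:1]`

N5 of the substrate `CN1CC[N:5](CCCOc2ccc(/C=C/c3cc(=O)c(O)cn3C)cc2)CC1` is a tertiary ring nitrogen with a lone pair and three carbon substituents: two ring methylene groups and a three-carbon chain. That chain ends at an ether oxygen on a benzene ring, and a carbon-carbon double bond joins this benzene ring to a second ring, which bears a carbonyl group, a hydroxyl group and a methylated nitrogen. A further nitrogen, also methylated, stands in the ring that holds N5. C6 of the bromoethane `C[CH2:6][Br:1]` carries Br1, two hydrogens and a methyl group. The other side of the step shows `CN1CC[N+:5](CCCOc2ccc(/C=C/c3cc(=O)c(O)cn3C)cc2)([CH2:6]C)CC1` and `[Br-:1]`. In the product, N5 has four carbon substituents and a formal positive charge, and Br1 is a bromide ion with a formal negative charge. The step drawn here, read from left to right, is a displacement of halide from an alkyl halide by a tertiary amine. One bond forms, N5-C6, and one breaks, C6-Br1, and both meet at C6.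

How long are these two bonds at the transition state? The optimised structure has N5-C6 at 1.97 Å and C6-Br1 at 2.55 Å at the transition state. For reference, the two drawn sides give a C6-Br1 distance of 1.95 Å at the reactant end of the path and an N5-C6 distance of 1.52 Å at the product end of the path.

Charges are GFN2-xTB charges and bond orders are Wiberg bond orders from GFN2-xTB, on the potential's geometries. How much bonding do N5-C6 and C6-Br1 retain in the saddle-point structure? The calculation assigns an N5-C6 bond order of 0.37 at the transition state and a C6-Br1 bond order of 0.51. Which partner gives electrons? Here the substrate has given up charge at the transition state, and the bromoethane has taken up charge at the transition state.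

How high is the barrier, and where does the step finish in energy? OrbMol v2, a neural network potential taught on ωB97M-V/def2-TZVPD results, gave the structures and energies; only one starting conformer was followed. Throughout, unless the sentence names something else, read every energy as free energy (low modes after Grimme, 1 M) from OrbMol v2 in the gas phase and every barrier as measured from the separated molecules. The climb comes out as a 38.3 kcal/mol barrier. The step finishes with a reaction energy of 95.8 kcal/mol, between the separate, relaxed molecules of the two sides. The uphill reaction energy belongs to the gas phase, where nothing solvates the ions that form; in a polar solvent such an alkylation as a rule runs downhill.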